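The forecaster thought first of the silicon atom and the ketone oxygen in the two structures.

The step as drawn is `C[SiH:8](C)[CH2:1][C:2](C=O)=[O:6]>>C[SiH:8](C)[O:6][C:2](C=O)=[CH2:1]`. As drawn, from left to right, this step is a 1,3-shift of a silyl group from carbon to oxygen. On the left, Si8 carries two methyl groups and a hydrogen and is bonded to C1, and C2 bears the ketone oxygen O6 and a formyl group. On the right, Si8 is bonded to O6. Si8-O6 forms and Si8-C1 breaks, while C2-O6 drops to a single bond and C1-C2 rises to a double bond.

What would this passage of silicon cost? The forecaster pictured silicon bridging C1 and O6 in a ring of Si8, C1, C2 and O6. It reasoned that the ring angles at silicon and at C2 would demand energy, and that the carbonyl would have to lose double-bond character before the new bond to oxygen was well developed.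

Would the substituents help? The forecaster expected the hydrogen on silicon to ease the approach to oxygen. It also expected the formyl group on C2 to stabilise the partial double bond between C1 and C2. The forecaster judged the barrier by weighing these aids against the cost of the ring.

Where on the path would the transition state lie? The forecaster reasoned that a silicon-oxygen bond would be much stronger than a silicon-carbon bond, and that this would pull the transition state toward the reactant side. It argued that the ring would force both partial bonds to be substantial at once, so that the transition state would be central. The forecaster expected Si8-C1 to be stretched beyond a normal single bond and Si8-O6 to remain longer than in the product.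

How long are the two bonds to silicon at the saddle point? Si8-C1 opens with an Si8-C1 distance of 1.92 Å at the reactant end of the path, and then comes an Si8-C1 distance of 2.28 Å at the transition state. The forecast of 2.30 Å for Si8-C1 came out 0.02 Å too long, which counts as a hit. The partner bond Si8-O6 stands at an Si8-O6 distance of 2.02 Å. The forecast of 2.00 Å for Si8-O6 came out 0.02 Å too short, which counts as a hit. The path closes with an Si8-O6 distance of 1.70 Å at the product end of the path.

How have charge and bonding shifted by that point? By bond order is meant the Wiberg bond order in the IAO basis, by charge the IAO charge, at B3LYP-D3(BJ)/def2-SVP. The oxygen O6 has -0.39 e on O6 at the reactant end of the path and -0.51 e on O6 at the transition state. The carbon C1 has -0.57 e on C1 at the reactant end of the path and -0.49 e on C1 at the transition state.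

How far have the bonds come? The two bonds to silicon show a bond order of 0.37 for Si8-O6 and a bond order of 0.36 for Si8-C1. The carbon frame shows a bond order of 1.39 for C1-C2 and a bond order of 1.37 for C2-O6. Along the path the bonds change in one stage. Si8-O6 stands at 47% of its change in bond order at the transition state, and Si8-C1 stands at 55% of its change in bond order. The two forming and breaking bonds have made 51% of their change in bond order on average, with a synchronicity of 0.92 at the transition state in the calculation. The blind forecast that the transition state would be central holds: the transition state is central.

How high is the climb? The level is ωB97M-V/def2-TZVP//B3LYP-D3(BJ)/def2-SVP in the gas phase and the energies are given in free energy (low modes after Grimme, 1 M), unless something else is named; a barrier is counted from the minimum at the reactant end of the path. The step as a whole comes with a reaction energy of -12.1 kcal/mol in free energy (low modes after Grimme, 1 M) between the minima at the two ends of the path at ωB97M-V/def2-TZVP//B3LYP-D3(BJ)/def2-SVP in the gas phase. For the climb itself, the calculation arrives at a barrier in free energy (low modes after Grimme, 1 M) above the minimum at the reactant end of the path at ωB97M-V/def2-TZVP//B3LYP-D3(BJ)/def2-SVP in the gas phase that comes to 31.9 kcal/mol. The blind forecast of 35.0 kcal/mol for the barrier in free energy (low modes after Grimme, 1 M) above the minimum at the reactant end of the path at ωB97M-V/def2-TZVP//B3LYP-D3(BJ)/def2-SVP in the gas phase came out 3.1 kcal/mol too high.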